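`COC[N:7]=[N+:5]=[N-:2].FC(F)(F)C[C:8]#[CH:6]>>COC[n:7]1[n:5][n:2][c:8](CC(F)(F)F)[cH:6]1`

`COC[N:7]=[N+:5]=[N-:2].COCC[C:8]#[CH:6]>>COCC[c:8]1[n:2][n:5][n:7](COC)[cH:6]1`

One class holds both reactions shown: taken from left to right as drawn, either one is a 1,3-dipolar cycloaddition of an azide to an alkyne.

Same in both reactions: the azide on the left-hand side, with its methoxymethyl group on N7, N5 in the middle of the three nitrogens and N2 at the open end. Each left-hand side pairs this azide with an alkyne whose triple bond runs from C6, which carries a hydrogen, to C8, which carries a chain. Each right-hand side is a single molecule with a five-membered ring. That ring runs N7, N5, N2, C8, C6 and back to N7. Two bonds form in each reaction, N7-C6 and N2-C8, and neither is there on the left-hand side. No pair of atoms bonded on the left-hand side is parted on the right-hand side: C6-C8 and N5-N2 stand on both sides, as ring bonds on the right. The one group that is changed sits on the alkyne chain. In the trifluoromethyl member, C8 bears a methylene and that methylene bears the trifluoromethyl group; in the methoxymethyl member, the same methylene bears a methoxymethyl group instead, a second one beside the one on N7. On both sides of each reaction the changed group stands one methylene off C8, so it sits on no atom whose bonds change and next to none.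

Both reaction energies are defined alike: the difference between the separate, relaxed molecules of the two sides, with the left-hand side subtracted; a difference of 1.0 kcal/mol or less is too close to call; above that, the lower reaction energy is the more negative or less positive one; the same structures, those optimised at B3LYP-D3(BJ)/def2-SVP, are used at both levels; gas phase and electronic energy are common to the four reaction energies.

At B3LYP-D3(BJ)/def2-SVP the reaction energy of the trifluoromethyl member is -77.1 kcal/mol and that of the methoxymethyl member -76.0 kcal/mol; the difference comes to 1.1 kcal/mol, and the lower value belongs to the trifluoromethyl member.

The reaction energies at B3LYP-D3(BJ)/def2-TZVP are -68.5 kcal/mol (the trifluoromethyl member) and -67.1 kcal/mol (the methoxymethyl member); the two differ by 1.4 kcal/mol, with the trifluoromethyl member the lower.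

The difference, the methoxymethyl member's reaction energy less the trifluoromethyl member's, is itself a reaction energy: that of a formal exchange, the methoxymethyl member's reaction run forwards and the trifluoromethyl member's run backwards.

The trifluoromethyl member's reaction energy shifts by +8.6 kcal/mol between B3LYP-D3(BJ)/def2-SVP and B3LYP-D3(BJ)/def2-TZVP; the methoxymethyl member's shifts by +8.9 kcal/mol; the difference between the two changes by 0.3 kcal/mol, from +1.1 kcal/mol to +1.4 kcal/mol.

For this class the count runs over 420 pairs, which draw on 327 reactions: the median sizes are 8.3 kcal/mol for the shift of a reaction energy and 0.5 kcal/mol for the change of a difference; in eight pairs out of ten the change stays at 0.9 kcal/mol or less; of 264 pairs with a lower member at B3LYP-D3(BJ)/def2-SVP, that member is still the lower at B3LYP-D3(BJ)/def2-TZVP in 236, the other one in none, and the call is too close in 28; that count includes this pair.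

If the pair is a new one of this class, the difference at B3LYP-D3(BJ)/def2-TZVP can be put equal to the one at B3LYP-D3(BJ)/def2-SVP, a rule that is off by 0.9 kcal/mol or less eight times out of ten; in 236 of the 264 ranked pairs the lower member stays the same; one reaction energy alone shifts by 8.3 kcal/mol in the median, at least double the 0.5 kcal/mol of a difference; what is measured is the change of level, not the error of either level.

Carried over unchanged, this pair's difference would be off by 0.3 kcal/mol, within the 0.9 kcal/mol allowed; the trifluoromethyl member stays the lower member, at B3LYP-D3(BJ)/def2-SVP and at B3LYP-D3(BJ)/def2-TZVP.

How often such an estimate holds was counted on some computed cases of the class; for further cases it may hold less often.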